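In `CC(C)(C)[C:8]#[N+:1][CH-:3][C:2](C#N)=[CH2:4]>>CC(C)(C)[C:8]1=[N:1][CH:3]=[C:2](C#N)[CH2:4]1`, the one bond to be made is C8-C4, and none has to be broken outright. As drawn, from left to right, this step is a 1,5-electrocyclisation of a C-vinyl nitrile ylide. The reactant `[CH2:4]=[C:2](C#N)[CH-:3][N+:1]#[C:8]C(C)(C)C` is an open chain with two formal charges, a positive one on N1 and a negative one on C3. Its heavy-atom backbone runs C8, N1, C3, C2, C4, and the two ends of that run are the atoms that meet. N1 is triply bonded to C8 and singly bonded to C3. C8 carries a tert-butyl group. C3 carries one hydrogen and is singly bonded to C2. C2 bears a cyano group and is doubly bonded to C4, a methylene end with two hydrogens. The product `CC(C)(C)[C:8]1=[N:1][CH:3]=[C:2](C#N)[CH2:4]1` is a neutral five-membered ring with one nitrogen atom. The new bond C8-C4 joins the carbon bearing the tert-butyl group to the methylene carbon, and that methylene carbon is the one saturated ring member. C8-N1, a triple bond in the reactant, is a double bond in the product. C3-C2 rises to a double bond, and C2-C4 drops to a single bond. Electronic energies in the gas phase are used throughout; one set of geometries, optimised at B3LYP-D3(BJ)/def2-SVP, serves both levels; reaction energies are differences between the reactant and the product, each at its lowest located minimum. This step's reaction energy is -42.3 kcal/mol at B3LYP-D3(BJ)/def2-SVP and -51.4 kcal/mol at ωB97M-V/def2-TZVP; the shift is -9.1 kcal/mol. Among the 145 steps counted for this class, the same change of level shifts the reaction energy by -8.9 kcal/mol in the median, by -9.8 kcal/mol to -7.4 kcal/mol in eight of ten; this step is among those counted and lies inside that span. For a further step in this class, take 8.9 kcal/mol off its reaction energy at B3LYP-D3(BJ)/def2-SVP to estimate the one at ωB97M-V/def2-TZVP, with a margin of 1.5 kcal/mol, as far as that span reaches from the median; the margin tells how well the one level can stand in for the other in this class, not how accurate either is. This step by the rule: -42.3 kcal/mol less 8.9 kcal/mol comes to -51.2 kcal/mol, where ωB97M-V/def2-TZVP gives -51.4 kcal/mol; the two values lie 0.2 kcal/mol apart, inside the margin; taken over unchanged, the value at B3LYP-D3(BJ)/def2-SVP would lie 9.1 kcal/mol from the one at ωB97M-V/def2-TZVP.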